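Start with what the forecaster could see, and what it could not. It had the two drawn structures, the list of bonds that change, the method and the medium. It had no number from the calculation. You have the same view for the moment: the reactant is `C1CCC([C:8]([O:5][CH2:3][CH:2]=[CH2:4])=[CH2:9])C1` and the product is `C1CCC([C:8](=[O:5])[CH2:9][CH2:4][CH:2]=[CH2:3])C1`.

What do the drawings tell you? C8 carries a cyclopentyl ring, the oxygen O5 and a double bond to the methylene end C9. O5 is joined to C3, and C3 leads through C2 to the other methylene end, C4. In the product C9-C4 is a new bond and O5-C3 is lost. C8-O5 rises to a double bond, C9-C8 drops to a single bond, C3-C2 rises to a double bond, and C2-C4 drops to a single bond. Count the atoms involved: C9, C8, O5, C3, C2, C4. The reacting atoms form a ring of six at the transition state, and the shape given for it is a chair.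

How did the reasoning go from there? The forecaster reasoned that turning the vinyl ether unit into a ketone carbonyl would release a good deal of energy. It reasoned that such a release should place the transition state on the early side of the midpoint. For the geometry it expected a long forming carbon-carbon contact, and it expected the carbon-oxygen bond to be clearly stretched. For the barrier, the forecaster thought of the unsubstituted parent ether as a reference. It reasoned that the cyclopentyl group on C8 should stabilise positive character developing at that carbon, and that the product ketone should gain somewhat as well. The barrier should therefore come out somewhat below the parent's, the forecaster concluded, with the cost of folding the extended reactant into the chair included.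

Now to the optimised structures, geometry before anything else. How long is the carbon-carbon contact at the saddle point? The chair has a C9-C4 distance of 2.35 Å at the transition state, against a C9-C4 distance of 1.54 Å at the product end of the path. The blind forecast of 2.25 Å for C9-C4 at the transition state was 0.10 Å too short, which counts as a hit. And the bond to oxygen? It starts from an O5-C3 distance of 1.42 Å at the reactant end of the path, and the saddle point shows an O5-C3 distance of 1.89 Å at the transition state. For this second distance, the forecast of 1.95 Å for O5-C3 was 0.06 Å too long, which counts as a hit.

Distances are one measure; bond orders are another. A word on definitions: the charges are IAO charges and the bond orders are of Wiberg's kind, in the IAO basis, at B3LYP-D3(BJ)/def2-SVP. By that measure C9-C4 has made 31% of its change in bond order at the transition state, and O5-C3 has made 51% of its change in bond order. The four bonds that only change their order can be read at the same point: you find a bond order of 1.34 for C8-O5 and a bond order of 1.36 for C3-C2, then a bond order of 1.50 for C9-C8 and a bond order of 1.56 for C2-C4. Averaging is done for you: on average the two forming and breaking bonds stand at 41% of their change in bond order. Where on the path does that put the saddle point? The blind forecast that the transition state would be early does not hold: the transition state is central.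

That leaves the energies, and you need the convention before any of them: what follows is electronic energy at ωB97M-V/def2-TZVP on geometries from B3LYP-D3(BJ)/def2-SVP in the gas phase wherever nothing else is named, with each barrier counted from the reactant at its lowest located minimum. Across the whole step the calculation finds a reaction energy in electronic energy between the separate, relaxed molecules of the two sides at ωB97M-V/def2-TZVP//B3LYP-D3(BJ)/def2-SVP in the gas phase that comes to -21.3 kcal/mol. How high is the climb to the chair? It comes out as a 32.6 kcal/mol barrier in electronic energy above the reactant at its lowest located minimum at ωB97M-V/def2-TZVP//B3LYP-D3(BJ)/def2-SVP in the gas phase. Set against that number, the blind forecast of 29.0 kcal/mol for the barrier in electronic energy above the reactant at its lowest located minimum at ωB97M-V/def2-TZVP//B3LYP-D3(BJ)/def2-SVP in the gas phase was 3.6 kcal/mol too low.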